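Looking at `[H]/N=[C:6](C)/[CH:7]=[C:5](/C)[O:8]C` beside `[H]/N=[C:6](\C)[O:8]C` and `C[C:5]#[CH:7]`, the forecaster thought at once of a cramped four-centre event, and it reasoned that such an arrangement would be electronically unfavourable. Let us put the atoms on the whiteboard before we go on. In the reactant, C6 is the imine carbon, C7 is the vinyl carbon next to it, C5 is the other vinyl carbon, and O8 is the methoxy oxygen on C5. Between reactant and products, C6-O8 forms, C6-C7 breaks and C5-O8 breaks. The reacting atoms C6, C7, C5 and O8 form a ring of four atoms at the transition state.

Now the forecaster's chain of thought. The forecaster argued that two sigma bonds to unsaturated carbons would have to be given up, and that the conjugation of the reactant would go with them. It reasoned that the lone pair on oxygen could attack the imine carbon, and that the nitrogen could take up the charge that builds. The forecaster weighed these against each other and expected the cost of the four-membered arrangement to outweigh the help. That is how it arrived at its guessed barrier.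

For the geometry, the forecaster pictured the oxygen as a bridge between the two carbons. It thought that the attack on the imine carbon would be the easier event, so it expected the new carbon-oxygen contact to be close to a bond in length. The forecaster reasoned that the old vinyl carbon-oxygen bond should be stretched as its carbon turns toward the geometry of an alkyne. With the breaking bonds thought to be gone and the forming one thought to be nearly made, the forecaster concluded that the transition state would be late.

The RGD1 data set gives the saddle point and the energies: electronic energies at B3LYP-D3/TZVP in the gas phase, each side as the set optimised it, each molecule on its own. Ours, on the set's geometries, are the bond orders (Wiberg, IAO basis) and the IAO charges, at B3LYP-D3(BJ)/def2-SVP. The set assigned the saddle point to this reaction with a trained classifier, and it reports no path followed from it at a DFT level.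

We take the bridge of the oxygen as our opening question, and we look at the side toward the imine carbon. The optimised saddle point has a C6-O8 distance of 1.60 Å at the transition state. On this contact, the forecast of 1.60 Å for C6-O8 was exactly right, which counts as a hit. Its bond order tells us how much of a bond this is: we find a bond order of 0.66 for C6-O8.

Next we turn to the other arm of the bridge, the one toward the vinyl carbon. Here the geometry shows a C5-O8 distance of 1.91 Å, together with a bond order of 0.38 for C5-O8. The forecast of 2.00 Å for C5-O8 was 0.09 Å too long, which counts as a hit.

The third bond that changes as drawn is the carbon-carbon link of the ring. In the calculation it appears with a C6-C7 distance of 1.74 Å. Setting it beside the departing oxygen bond, the bond order of C6-C7 at the transition state, 0.62, is larger than that of C5-O8, 0.38. The fourth edge of the ring carries a bond order of 2.15 for C5-C7 at the transition state.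

How far has each bond come at the saddle point? As shares of the change between reactant and products: C6-O8 stands at 62% of its change in bond order, and C5-O8 stands at 63% of its change in bond order. For the carbon-carbon bond, C6-C7 stands at 39% of its change in bond order. Over the set, the three forming and breaking bonds have made 55% of their change in bond order on average, and we note a synchronicity of 0.86 at the transition state. As to where that places the saddle point, the blind forecast that the transition state would be late does not hold: the saddle point is central.

That leaves the energies, and we write them in the last corner of the whiteboard. For the step as written the data set has a 28.8 kcal/mol reaction energy. For the way back there is a reverse barrier above the separate products that comes to 64.5 kcal/mol. In the forward direction the climb comes out as a 93.4 kcal/mol barrier above the reactant. Against that figure, the blind forecast of 85.0 kcal/mol for the barrier was 8.4 kcal/mol too low.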